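On the azimine `C/[N:2]=[N+:8](\C)[N-:6]C(=O)C(F)(F)F`, the end nitrogen N2 carries a methyl group, the middle nitrogen N8 carries a methyl group and the formal positive charge, and the other end nitrogen N6 carries the formal negative charge and a trifluoroacetyl group. On the alkene `C[C:1](CC#N)=[CH2:5]`, C1 carries a methyl group and a cyanomethyl group, and C5 is a methylene end. The reaction as drawn is `C/[N:2]=[N+:8](\C)[N-:6]C(=O)C(F)(F)F.C[C:1](CC#N)=[CH2:5]>>C[N:2]1[N:8](C)[N:6](C(=O)C(F)(F)F)[C@:1](C)(CC#N)[CH2:5]1`. The step drawn here, read from left to right, is a 1,3-dipolar cycloaddition of an azimine to an alkene.

The product `C[N:2]1[N:8](C)[N:6](C(=O)C(F)(F)F)[C@:1](C)(CC#N)[CH2:5]1` is one neutral molecule built on a five-membered ring of three nitrogens and two carbons. Two bonds are new on this side: N2-C5 forms between the methylene end of the alkene and the end nitrogen with the methyl group, and N6-C1 forms between the alkene carbon with two substituents and the nitrogen with the trifluoroacetyl group. No bond is gone outright. N2-N8 drops to a single bond, and C1-C5 drops to a single bond. The formal charges on N8 and N6 are absent from the product as drawn. N2 has single bonds to its methyl group, to N8 and to C5, while N6 has single bonds to N8, to C1 and to the carbonyl carbon of the trifluoroacetyl group. C5 is a ring methylene between N2 and C1. C1 holds four different groups, namely methyl, cyanomethyl, C5 and N6, and the product is drawn with one configuration at this new stereocentre.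

All energies are electronic energies in the gas phase; each reaction energy is taken between the separate, relaxed molecules of the two sides; both levels are run on one set of geometries, from B3LYP-D3(BJ)/def2-SVP. This step's reaction energy reads -33.9 kcal/mol at B3LYP/def2-SVP and -46.5 kcal/mol at B3LYP-D3(BJ)/def2-SVP, a shift of -12.6 kcal/mol. Over 232 counted steps of this class, shifts run from -10.9 kcal/mol to -7.8 kcal/mol in eight cases of ten, with a median of -9.4 kcal/mol; this step is among those counted and lies under that span. For a further step in this class, take 9.4 kcal/mol off the value at B3LYP/def2-SVP, and the result estimates its reaction energy at B3LYP-D3(BJ)/def2-SVP, with a margin of 1.6 kcal/mol, as far as that span reaches from the median; such a margin covers the move from one level to the other and says nothing of the error left at the second. This step by the rule: -33.9 kcal/mol less 9.4 kcal/mol comes to -43.3 kcal/mol, against -46.5 kcal/mol at B3LYP-D3(BJ)/def2-SVP; 3.2 kcal/mol apart, outside the margin.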